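The ring of reacting atoms in which the bonds change at the saddle point of `C1CC1[N+:1](=[CH2:8])[O-:6].C[C:9](C)=[CH:5]C(F)F>>C[C:9]1(C)[CH2:8][N:1](C2CC2)[O:6][C@H:5]1C(F)F` has five members: N1, O6, C5, C9 and C8. As drawn, from left to right, this step is a 1,3-dipolar cycloaddition of a nitrone to an alkene. In the drawing, N1 carries the cyclopropyl group and a formal positive charge, O6 carries a formal negative charge, and C8 is a methylene end joined to N1 by a double bond. On the other partner, C9 bears two methyl groups, and C5 bears one hydrogen and the difluoromethyl group. Two bonds form, C8-C9 and O6-C5. C8-N1 drops to a single bond, and so does C9-C5. This saddle point is exo, with the difluoromethyl group as the reference group.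

The saddle point and the minima on both sides were optimised at B3LYP-D3(BJ)/def2-SVP, and every other level discussed below is a single point on those geometries. How high is the barrier, what reaction energy belongs with it, and how far does each number differ from level to level? The setting, unless another is named: electronic energy, B3LYP-D3(BJ)/def2-SVP, the gas phase, with a barrier measured from the separated molecules. The reference for all that comes next is an 8.0 kcal/mol barrier above the separated molecules, in electronic energy at B3LYP-D3(BJ)/def2-SVP in the gas phase. Beside it stands a -30.8 kcal/mol reaction energy between the separate, relaxed molecules of the two sides, in electronic energy at B3LYP-D3(BJ)/def2-SVP in the gas phase.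

Take a change of basis set to begin with, to B3LYP-D3(BJ)/6-31G(d). This single point yields an 8.0 kcal/mol barrier above the separated molecules, in electronic energy at B3LYP-D3(BJ)/6-31G(d)//B3LYP-D3(BJ)/def2-SVP in the gas phase. For the two sides it yields a -32.1 kcal/mol reaction energy between the separate, relaxed molecules of the two sides, in electronic energy at B3LYP-D3(BJ)/6-31G(d)//B3LYP-D3(BJ)/def2-SVP in the gas phase. As for the shift, in electronic energy in the gas phase, the change from B3LYP-D3(BJ)/def2-SVP to B3LYP-D3(BJ)/6-31G(d)//B3LYP-D3(BJ)/def2-SVP moves the barrier, counted from the separated molecules, by 0.0 kcal/mol: the two values count as about the same.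

The next level in the series is B3LYP/6-31G(d). Its single point gives a 17.5 kcal/mol barrier above the separated molecules, in electronic energy at B3LYP/6-31G(d)//B3LYP-D3(BJ)/def2-SVP in the gas phase. The two sides stand at a -24.8 kcal/mol reaction energy between the separate, relaxed molecules of the two sides, in electronic energy at B3LYP/6-31G(d)//B3LYP-D3(BJ)/def2-SVP in the gas phase. Set against the reference, in electronic energy in the gas phase, the change from B3LYP-D3(BJ)/def2-SVP to B3LYP/6-31G(d)//B3LYP-D3(BJ)/def2-SVP raises the barrier, counted from the separated molecules, by 9.5 kcal/mol.

A different functional enters with ωB97X-D/def2-SVP, on the basis set of the optimisation. The calculation there arrives at a 9.7 kcal/mol barrier above the separated molecules, in electronic energy at ωB97X-D/def2-SVP//B3LYP-D3(BJ)/def2-SVP in the gas phase. The two sides are separated by a -38.0 kcal/mol reaction energy between the separate, relaxed molecules of the two sides, in electronic energy at ωB97X-D/def2-SVP//B3LYP-D3(BJ)/def2-SVP in the gas phase. The shift reads as a single clause: in electronic energy in the gas phase, the change from B3LYP-D3(BJ)/def2-SVP to ωB97X-D/def2-SVP//B3LYP-D3(BJ)/def2-SVP raises the barrier, counted from the separated molecules, by 1.7 kcal/mol.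

The basis set then changes, to ωB97X-D/6-311+G(d,p). This single point yields a 13.4 kcal/mol barrier above the separated molecules, in electronic energy at ωB97X-D/6-311+G(d,p)//B3LYP-D3(BJ)/def2-SVP in the gas phase. Its counterpart for the two sides is a -33.3 kcal/mol reaction energy between the separate, relaxed molecules of the two sides, in electronic energy at ωB97X-D/6-311+G(d,p)//B3LYP-D3(BJ)/def2-SVP in the gas phase. Against the reference, in electronic energy in the gas phase, the change from B3LYP-D3(BJ)/def2-SVP to ωB97X-D/6-311+G(d,p)//B3LYP-D3(BJ)/def2-SVP raises the barrier, counted from the separated molecules, by 5.4 kcal/mol.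

The series ends with M06-2X/def2-TZVP. On the same geometries this level has a 15.1 kcal/mol barrier above the separated molecules, in electronic energy at M06-2X/def2-TZVP//B3LYP-D3(BJ)/def2-SVP in the gas phase. For the two sides it has a -33.1 kcal/mol reaction energy between the separate, relaxed molecules of the two sides, in electronic energy at M06-2X/def2-TZVP//B3LYP-D3(BJ)/def2-SVP in the gas phase. In terms of the shift, in electronic energy in the gas phase, the change from B3LYP-D3(BJ)/def2-SVP to M06-2X/def2-TZVP//B3LYP-D3(BJ)/def2-SVP raises the barrier, counted from the separated molecules, by 7.1 kcal/mol.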